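In the acid `C[C:9](=[O:2])O` the carbonyl carbon C9 carries a methyl group, a hydroxyl group and the doubly bonded oxygen O2. In its partner `[H]/[N:8]=[N:1]/N` the two nitrogen atoms N1 and N8 share a double bond; N1 bears an amino group and N8 bears a hydrogen atom. The product `C[C:9]1(O)[O:2][NH:8][N:1]1N` holds a ring of four atoms made up of C9, O2, N8 and N1. Two new bonds are needed for it: C9-N1 forms and O2-N8 forms. In the drawn structures C9-O2 drops to a single bond and N1-N8 drops to a single bond as well. The hydroxyl group and the methyl group stay on C9, which ends up with four single bonds.

From the structures alone, the forecaster reasoned that C9 is the electrophilic site of the pair. It reasoned that a nitrogen lone pair reaching a carbonyl carbon is a better interaction than the carbonyl oxygen reaching a nitrogen atom. The carbon-nitrogen bond was therefore expected to be made first, and the oxygen-nitrogen bond was expected to close once charge had built up on O2. The forecaster pictured a path with a stage of carbon-nitrogen bond making and a second stage of ring closure, and it expected no separate intermediate between them. The forecaster argued that the amino group pushes its density toward N8, so that the attack through N1 should be the weaker choice and should add to the barrier. A small ring with several heteroatoms and the loss of the carbonyl double bond should add to it too. The saddle point was expected to sit in the middle of the path.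

Two conventions are needed to follow the path. For the energies, barriers are counted from the complex of the two partners; unless something else is named they are given in electronic energy, in the gas phase, at B3LYP-D3(BJ)/def2-SVP. For the bonds, charges are IAO charges and bond orders are Wiberg bond orders in the IAO basis.

What to look at near the reactant end is the distance of each nitrogen atom from its future neighbour. 1% into the stretch of the path in which the bonds change, the electronic energy at B3LYP-D3(BJ)/def2-SVP in the gas phase stands at 8.3 kcal/mol above the complex of the two partners; C9-N1 is 2.24 Å long (bond order 0.11), O2-N8 is 2.89 Å long (0.01). The next thing to look at is the same pair of contacts near the product end, where the ring is being closed. 99% into that stretch the energy stands at 73.7 kcal/mol; C9-N1 is 1.49 Å long (bond order 0.90), O2-N8 is 1.68 Å long (0.86).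

Which of the two contacts moves when is the next question. On the sequence, the blind forecast that C9-N1 would change before O2-N8 along the path holds: along the path O2-N8 lags behind C9-N1. The forecast that the path would run in two stages does not hold: the path runs in one stage.

Where on this stretch does the top of the profile lie? The transition state comes at 83% of the stretch of the path in which the bonds change. As to its position, the blind forecast that the transition state would be central does not hold: judged by how far the bond changes have come, the transition state is late.

How high is that top? The calculation finds a barrier in electronic energy above the complex of the two partners at B3LYP-D3(BJ)/def2-SVP in the gas phase that comes to 83.1 kcal/mol. A single-point energy on the same geometries yields a barrier in electronic energy above the complex of the two partners at ωB97M-V/def2-TZVP//B3LYP-D3(BJ)/def2-SVP in the gas phase that comes to 84.8 kcal/mol. For the height itself, the blind forecast of 39.0 kcal/mol for the barrier in electronic energy above the complex of the two partners at B3LYP-D3(BJ)/def2-SVP in the gas phase lies 44.1 kcal/mol under the calculated value.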